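In `CC(C)C[C:9](=[O:7])[CH:6]=[C:2]=[O:3].C[C:5](C(F)(F)F)=[O:8]>>CC(C)C[C:9]1=[CH:6][C:2](=[O:3])[O:8][C@@:5](C)(C(F)(F)F)[O:7]1`, an isobutyl group sits on the carbonyl carbon C9, with its methylene end bonded to C9 and its branch point on the next carbon, C6 carries a single hydrogen, and C2 carries no hydrogen at all. On the partner, C5 bears a methyl group and a trifluoromethyl group, so three fluorines stand on a carbon next to C5. The step drawn here, read from left to right, is a [4+2] cycloaddition of an alpha-oxoketene with a carbonyl compound to a 1,3-dioxin-4-one. The oxoketene `CC(C)C[C:9](=[O:7])[CH:6]=[C:2]=[O:3]` holds a chain of atoms running from O7 through C9 and C6 to C2 and O3: O7 is doubly bonded to C9, C9 is singly bonded to C6, C6 is doubly bonded to C2, and C2 is doubly bonded to O3. C2 is thus the central carbon of the ketene unit. The ketone `C[C:5](=[O:8])C(F)(F)F` offers its carbonyl group, with C5 doubly bonded to O8. Two bonds form in this step. O7-C5 closes between the ketone oxygen of the oxoketene and the carbonyl carbon of the partner, and C2-O8 closes between the ketene carbon and the carbonyl oxygen of the partner. Along the chain, C9-C6 rises to a double bond, while O7-C9 and C6-C2 each drop to a single bond. In the partner, C5-O8 drops to a single bond. O3 stays on C2 as a carbonyl oxygen. The product `CC(C)C[C:9]1=[CH:6][C:2](=[O:3])[O:8][C@@:5](C)(C(F)(F)F)[O:7]1` has a six-membered ring, which runs through C9, C6, C2, O8, C5 and O7 and back to C9. The isobutyl group stays on C9, which now carries a ring double bond to C6 and a single bond to O7. C6 keeps its hydrogen, and C2 is a carbonyl carbon bonded to the ring oxygen O8. C5 carries the ring oxygens O7 and O8 beside its methyl group and trifluoromethyl group. With four different groups on it, C5 is a stereocentre, and the product is drawn as one of its two configurations. A bond's progress is the share made of its change in Wiberg bond order from end to end of the path; the energies, electronic, in the gas phase, at B3LYP-D3(BJ)/def2-SVP, count from the complex of the two partners. The barrier comes to 7.6 kcal/mol, the reaction energy to -21.2 kcal/mol. At the saddle point O7-C5 measures 2.06 Å (bond order 0.23) and C2-O8 measures 2.08 Å (bond order 0.21). 23%: so far, on the mean, the two forming bonds have come at the saddle point; over 91 steps of the class, computed alike, the median is 24%, and the middle eight tenths run from 21% to 31%: this step lies inside that span. Cut in two at their median reaction energy, -23.1 kcal/mol, these steps part so: the more downhill half has its saddle points at a median of 23%, the other half at 27%: in this class the bonds have come less far at the saddle points of the more downhill steps; this step is of the less downhill half. From class to class: of the 116 classes computed alike, the third whose median reaction energies are the most downhill (-107.7 kcal/mol to -31.9 kcal/mol) has its classes' saddle points at a median of 27%, the middle third 40%, the third at the uphill end (-6.0 kcal/mol to +37.8 kcal/mol) 51%; this step's class, at -23.1 kcal/mol, is of the middle third; for related steps textbooks know this direction, the more downhill the earlier the saddle point, as the Hammond postulate. Within 7 points of the median of this step's class: there lie eight of ten or more of its steps, and so much a next step of the class has to allow for; less far the more downhill that next step is.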